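`C/[N:2]=[N+:4](\C)[N-:1]C(=O)C(F)(F)F.Cl[C:7]#[CH:9]`

Both reactions share a partner, `[CH:9]#[C:7]Cl`, with chlorine on C7 and hydrogen on C9, and both share a chain of three nitrogens that carries one methyl group on N2 and one on N4. The trifluoroacetyl member is drawn as `C/[N:2]=[N+:4](\C)[N-:1]C(=O)C(F)(F)F.Cl[C:7]#[CH:9]>>C[N:2]1[N:4](C)[N:1](C(=O)C(F)(F)F)[C:7](Cl)=[CH:9]1`, and the 3,5-difluorophenyl member as `C/[N:2]=[N+:4](\C)[N-:1]c1cc(F)cc(F)c1.Cl[C:7]#[CH:9]>>C[N:2]1[N:4](C)[N:1](c2cc(F)cc(F)c2)[C:7](Cl)=[CH:9]1`. Read off the drawings, the two new bonds are the same in each case: N2-C9 forms and N1-C7 forms. The N2-N4 double bond drops to a single bond, and the C7-C9 triple bond drops to a double bond. The product holds a ring of five atoms: N1, N4, N2, C9 and C7.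

One thing differs, the group on N1, trifluoroacetyl in one reaction and 3,5-difluorophenyl in the other. That group sits directly on a reacting atom. N1 is one end of a new bond. A careful reader wants three things settled here. Does the exchange of this group touch the barrier at all, and by how much? Does it reach only the bond at its own atom, or also the bond at the other end of the chain? And what happens to the energy of the step as a whole?

An energy means nothing until its terms are stated: unless something else is named, an energy here is an electronic energy at ωB97M-V/def2-TZVP on geometries from B3LYP-D3(BJ)/def2-SVP in the gas phase, and a barrier is counted from the separated molecules. With those terms in place, From the trifluoroacetyl member to the 3,5-difluorophenyl member the barrier in electronic energy above the separated molecules at ωB97M-V/def2-TZVP//B3LYP-D3(BJ)/def2-SVP in the gas phase goes up by 1.8 kcal/mol, from 13.9 kcal/mol to 15.7 kcal/mol.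

A barrier alone says nothing about structure, so the transition states have to be inspected, bond by bond. The altered atom comes up for inspection at once: how long is N1-C7 in each member? N1-C7 at the transition state of the trifluoroacetyl member, 2.27 Å, is shorter than that bond at the transition state of the 3,5-difluorophenyl member, 2.32 Å. And what of N2-C9, at the other end of the chain? N2-C9 at the transition state of the trifluoroacetyl member, 2.10 Å, is longer than that bond at the transition state of the 3,5-difluorophenyl member, 2.04 Å.

Are the two new bonds equally long within one member? N2-C9 at the transition state of the trifluoroacetyl member, 2.10 Å, is shorter than N1-C7, 2.27 Å, and N2-C9 at the transition state of the 3,5-difluorophenyl member, 2.04 Å, is shorter than N1-C7, 2.32 Å.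

Distances are one measure, and bond orders are another: the bond orders are of Wiberg's kind, in the IAO basis, at B3LYP-D3(BJ)/def2-SVP. Set against each other on that measure, the two members are about the same in the share of its change in bond order that N2-C9 has made and the share of its change in bond order that N1-C7 has made, all at the transition state. As for the place of the saddle point on the path, the transition state is early in both members.

Where does each step end? For the two products, the reaction energy in electronic energy between the separate, relaxed molecules of the two sides at ωB97M-V/def2-TZVP//B3LYP-D3(BJ)/def2-SVP in the gas phase for the 3,5-difluorophenyl member, -60.8 kcal/mol, is higher than that for the trifluoroacetyl member, -63.2 kcal/mol.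

Does the same ordering of barriers appear with the method used for the geometries? The barrier in electronic energy above the separated molecules at B3LYP-D3(BJ)/def2-SVP in the gas phase for the 3,5-difluorophenyl member, 11.6 kcal/mol, is higher than that for the trifluoroacetyl member, 8.3 kcal/mol.

Does the N2-C9 distance at the transition state go along with the barrier in this pair?

In this pair the lower barrier in electronic energy above the separated molecules at ωB97M-V/def2-TZVP//B3LYP-D3(BJ)/def2-SVP in the gas phase goes with the longer N2-C9 distance at the transition state.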